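On the alkene `C[C:8](C)=[CH:1]OC(F)(F)F`, C8 carries two methyl groups, and C1 carries one hydrogen and a trifluoromethoxy group, attached through its oxygen. On the other partner, the nitrile sulfide `[CH:6]#[N+:5][S-:9]`, C6 carries one hydrogen, N5 bears a formal positive charge and the terminal S9 a formal negative charge. The whole step is drawn as `[CH:6]#[N+:5][S-:9].C[C:8](C)=[CH:1]OC(F)(F)F>>C[C:8]1(C)[S:9][N:5]=[CH:6][C@@H:1]1OC(F)(F)F`. The step drawn here, read from left to right, is a 1,3-dipolar cycloaddition of a nitrile sulfide to an alkene.

The left side holds two molecules, the right side one. The product `C[C:8]1(C)[S:9][N:5]=[CH:6][C@@H:1]1OC(F)(F)F` carries no formal charge and contains a five-membered ring. The three-atom chain C6, N5, S9 adds through its two ends across the alkene carbons C1 and C8. Two bonds are new on the product side: C6-C1 joins the carbon end of the chain to the alkene carbon bearing the trifluoromethoxy group, and S9-C8 joins the sulfur end to the alkene carbon bearing the two methyl groups. Neither partner loses a bond outright, but two multiple bonds are reduced. C6-N5, drawn triple in the nitrile sulfide, stands as a double bond in the product, and C1-C8 drops to a single bond. C1 becomes a stereocentre, and the product is drawn as one of its two mirror-image forms.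

The geometries, the harmonic frequencies and the energies all come from one level, B3LYP-D3(BJ)/def2-SVP in the gas phase; in this class two molecules become one; for both reaction energies the reactant side's energy is taken off the product side's: a difference between the separate, relaxed molecules of the two sides. In electronic energy the reaction energy is -42.8 kcal/mol, with zero-point energy -38.2 kcal/mol: this step's correction comes to +4.6 kcal/mol. Every vibration keeps some energy even at absolute zero, its zero-point energy; where two molecules join, part of their translation and rotation turns into new vibrations, which add to the product side's zero-point energy. Leaving the class aside and counting all 22,029 computed steps in which two molecules become one, none larger than 28 non-hydrogen atoms, the corrections centre on a median of +4.5 kcal/mol, with four in five between +3.4 kcal/mol and +5.6 kcal/mol; so a step of no known class is estimated by its electronic reaction energy plus 4.5 kcal/mol, with 1.1 kcal/mol as the margin. That count is mostly of cycloadditions, though, and a whole class of any kind can lie outside its margin. Set apart as this class, 792 counted steps show a median correction of +3.8 kcal/mol, with +3.3 kcal/mol to +4.6 kcal/mol for four in five; this step lies at the upper end of that range. On a further step of the class the estimate of the reaction energy with zero-point energy is its electronic reaction energy plus 3.8 kcal/mol, give or take 0.8 kcal/mol (how far that range reaches from its median); the margins told here describe the correction's spread, not the reaction energy's accuracy. Worked on this step, the rule by the count of molecules gives -38.3 kcal/mol; computed: -38.2 kcal/mol; 0.1 kcal/mol apart, inside the count's margin of 1.1 kcal/mol. The class's rule on this step: -42.8 kcal/mol plus 3.8 kcal/mol gives -39.0 kcal/mol, 0.8 kcal/mol from the computed -38.2 kcal/mol, inside the class's margin of 0.8 kcal/mol; the nearer estimate is the coarser one. With the geometries unchanged, a better level, ωB97M-V/def2-TZVP, gives this step an electronic reaction energy of -49.8 kcal/mol.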